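`CC[N:6]=[N+:4]=[N-:7].CC[C:1](C)=[CH2:2]`

Five atoms carry all the change in this step: C1 and C2 of the alkene `C=C(C)CC`, and N6, N4 and N7 of the azide `CCN=[N+]=[N-]`. At the saddle point these reacting atoms form a ring of five. The labelled equation is `CC[N:6]=[N+:4]=[N-:7].CC[C:1](C)=[CH2:2]>>CC[N:6]1[N:4]=[N:7][CH2:2][C@@:1]1(C)CC`.

Read the drawn structures one bond at a time. N6 bears the ethyl group of the azide, and C1 bears the methyl and the ethyl group of the alkene. N6-C1 forms. N7 is the outer nitrogen of the azide and C2 is the methylene end of the alkene. N7-C2 forms. C1-C2 drops to a single bond. N6-N4 drops to a single bond as well. The product `CC[N:6]1[N:4]=[N:7][CH2:2][C@@:1]1(C)CC` keeps a double bond from N4 to N7, and C1 in it is a carbon with four different partners.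

The saddle point and the minima on both sides were optimised at B3LYP-D3(BJ)/def2-SVP in the gas phase. Every other level named below is a single point on those structures. A chemist who wants to quote a barrier for this step then has two plain questions. How many kilocalories lie between one level and another? And what is the barrier at each of them?

A word on conventions: energies are given in electronic energy at B3LYP-D3(BJ)/def2-SVP in the gas phase, unless something else is named, and a barrier is counted from the separated molecules.

The shifts come before the barriers, starting with the level that has no dispersion term. In the calculation, set against B3LYP-D3(BJ)/def2-SVP, B3LYP/6-31G(d)//B3LYP-D3(BJ)/def2-SVP raises the barrier, counted from the separated molecules, by 6.5 kcal/mol, both in electronic energy in the gas phase. With the triple-zeta basis, set against B3LYP-D3(BJ)/def2-SVP, B3LYP-D3(BJ)/def2-TZVP//B3LYP-D3(BJ)/def2-SVP raises the barrier, counted from the separated molecules, by 4.3 kcal/mol, both in electronic energy in the gas phase. Next in line, set against B3LYP-D3(BJ)/def2-SVP, PBE0-D3(BJ)/def2-TZVP//B3LYP-D3(BJ)/def2-SVP raises the barrier, counted from the separated molecules, by 3.8 kcal/mol, both in electronic energy in the gas phase. For the Minnesota level, set against B3LYP-D3(BJ)/def2-SVP, M06-2X/6-311+G(d,p)//B3LYP-D3(BJ)/def2-SVP raises the barrier, counted from the separated molecules, by 5.6 kcal/mol, both in electronic energy in the gas phase. Finally, set against B3LYP-D3(BJ)/def2-SVP, ωB97M-V/def2-TZVP//B3LYP-D3(BJ)/def2-SVP raises the barrier, counted from the separated molecules, by 6.5 kcal/mol, both in electronic energy in the gas phase.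

Now the barriers themselves. At the geometry's own level the computed result is a 14.3 kcal/mol barrier in electronic energy above the separated molecules at B3LYP-D3(BJ)/def2-SVP in the gas phase. The single points then give a 20.9 kcal/mol barrier in electronic energy above the separated molecules at B3LYP/6-31G(d)//B3LYP-D3(BJ)/def2-SVP in the gas phase. After it stands an 18.7 kcal/mol barrier in electronic energy above the separated molecules at B3LYP-D3(BJ)/def2-TZVP//B3LYP-D3(BJ)/def2-SVP in the gas phase. The third single point yields an 18.2 kcal/mol barrier in electronic energy above the separated molecules at PBE0-D3(BJ)/def2-TZVP//B3LYP-D3(BJ)/def2-SVP in the gas phase. The fourth comes out as a 19.9 kcal/mol barrier in electronic energy above the separated molecules at M06-2X/6-311+G(d,p)//B3LYP-D3(BJ)/def2-SVP in the gas phase. The list closes with a 20.9 kcal/mol barrier in electronic energy above the separated molecules at ωB97M-V/def2-TZVP//B3LYP-D3(BJ)/def2-SVP in the gas phase.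

What does ring closure return once both new bonds are made? For the reaction energy the optimisation level has a -27.8 kcal/mol reaction energy in electronic energy between the separate, relaxed molecules of the two sides at B3LYP-D3(BJ)/def2-SVP in the gas phase. The same order of single points opens with a -20.9 kcal/mol reaction energy in electronic energy between the separate, relaxed molecules of the two sides at B3LYP/6-31G(d)//B3LYP-D3(BJ)/def2-SVP in the gas phase. Then comes a -20.5 kcal/mol reaction energy in electronic energy between the separate, relaxed molecules of the two sides at B3LYP-D3(BJ)/def2-TZVP//B3LYP-D3(BJ)/def2-SVP in the gas phase. Behind it stands a -29.8 kcal/mol reaction energy in electronic energy between the separate, relaxed molecules of the two sides at PBE0-D3(BJ)/def2-TZVP//B3LYP-D3(BJ)/def2-SVP in the gas phase. The next entry is a -31.6 kcal/mol reaction energy in electronic energy between the separate, relaxed molecules of the two sides at M06-2X/6-311+G(d,p)//B3LYP-D3(BJ)/def2-SVP in the gas phase. The final single point has a -30.8 kcal/mol reaction energy in electronic energy between the separate, relaxed molecules of the two sides at ωB97M-V/def2-TZVP//B3LYP-D3(BJ)/def2-SVP in the gas phase.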